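Look at the step as drawn: `C[C:5]([O:6][C@H:4](c1ccccc1F)[CH:7]=[CH2:3])=[CH2:1]>>C[C:5](=[O:6])[CH2:1][CH2:3]/[CH:7]=[CH:4]/c1ccccc1F`. C4 bears an ortho-fluorophenyl ring and is bonded to O6. C5 bears a methyl group, and C1 and C3 are methylene ends. Which bonds must change? C1-C3 forms and O6-C4 breaks. C5-O6 rises to a double bond and C4-C7 gains double-bond character, while C1-C5 and C7-C3 each drop to a single bond.

The step drawn here, read from left to right, is a Claisen-type [3,3]-sigmatropic rearrangement of an allyl vinyl or allyl aryl ether, sulfide or amine.

At the saddle point the reacting atoms form a ring of six atoms, and you should picture it as a boat.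

What would you expect from these structures alone? The forecaster reasoned that the aryl ring would delocalize partial positive or radical-like character at C4 and lower the barrier. It reasoned that the methyl group on C5 would ease the bond reorganization slightly. The forecaster thought that eclipsing in the boat would add a penalty over the chair alternative. The forecaster expected a strong carbonyl and a new carbon-carbon single bond to carry the step downhill. It thought that the aryl ring would add stabilization through conjugation with the new C7-C4 double bond in the trans arrangement.

Now you need one convention: energies are given in electronic energy at ωB97M-V/def2-TZVP//B3LYP-D3(BJ)/def2-SVP in the gas phase and a barrier is counted from the reactant at its lowest located minimum, unless something else is named. The transition state computed for this step is a boat.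

How high is the saddle point? The calculation gives a 33.9 kcal/mol barrier above the reactant at its lowest located minimum, in electronic energy at ωB97M-V/def2-TZVP//B3LYP-D3(BJ)/def2-SVP in the gas phase. As for that climb, the blind forecast of 29.0 kcal/mol for the barrier in electronic energy above the reactant at its lowest located minimum at ωB97M-V/def2-TZVP//B3LYP-D3(BJ)/def2-SVP in the gas phase was 4.9 kcal/mol too low.

What happens when you leave the bare electronic energy? Zero-point energy brings a 32.4 kcal/mol barrier above the reactant at its lowest located minimum, in electronic energy with zero-point energy at ωB97M-V/def2-TZVP//B3LYP-D3(BJ)/def2-SVP in the gas phase. Enthalpy comes with a 32.2 kcal/mol barrier above the reactant at its lowest located minimum, in enthalpy at ωB97M-V/def2-TZVP//B3LYP-D3(BJ)/def2-SVP in the gas phase. Free energy offers a 32.7 kcal/mol barrier above the reactant at its lowest located minimum, in free energy (harmonic, 1 atm) at ωB97M-V/def2-TZVP//B3LYP-D3(BJ)/def2-SVP in the gas phase. Treat the low modes after Grimme and you have a 32.6 kcal/mol barrier above the reactant at its lowest located minimum, in free energy (low modes after Grimme, 1 atm) at ωB97M-V/def2-TZVP//B3LYP-D3(BJ)/def2-SVP in the gas phase.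

What is a standard state? It is the reference concentration of a dissolved species, the amount per volume to which its free energy is tied. Switch the standard state and you have a 32.7 kcal/mol barrier above the reactant at its lowest located minimum, in free energy (harmonic, 1 M) at ωB97M-V/def2-TZVP//B3LYP-D3(BJ)/def2-SVP in the gas phase. With the Grimme treatment of the low modes, that becomes a 32.6 kcal/mol barrier above the reactant at its lowest located minimum, in free energy (low modes after Grimme, 1 M) at ωB97M-V/def2-TZVP//B3LYP-D3(BJ)/def2-SVP in the gas phase.

Now keep the structures and change the method. Level after level on the same structures (the saddle point and the minima on both sides, from B3LYP-D3(BJ)/def2-SVP), the barrier in electronic energy above the reactant at its lowest located minimum in the gas phase reads 26.1 kcal/mol at B3LYP-D3(BJ)/def2-SVP, 24.3 kcal/mol at B3LYP-D3(BJ)/def2-TZVP, 30.0 kcal/mol at PBE0-D3(BJ)/def2-SVP, 32.7 kcal/mol at ωB97X-D/def2-TZVP and 33.9 kcal/mol at ωB97M-V/def2-TZVP. Take the changes one at a time: in electronic energy in the gas phase, the change from B3LYP-D3(BJ)/def2-SVP to B3LYP-D3(BJ)/def2-TZVP//B3LYP-D3(BJ)/def2-SVP lowers the barrier, counted from the reactant at its lowest located minimum, by 1.8 kcal/mol. Next, in electronic energy in the gas phase, the change from B3LYP-D3(BJ)/def2-SVP to PBE0-D3(BJ)/def2-SVP//B3LYP-D3(BJ)/def2-SVP raises the barrier, counted from the reactant at its lowest located minimum, by 3.9 kcal/mol. Finally, in electronic energy in the gas phase, the change from B3LYP-D3(BJ)/def2-SVP to ωB97X-D/def2-TZVP//B3LYP-D3(BJ)/def2-SVP raises the barrier, counted from the reactant at its lowest located minimum, by 6.6 kcal/mol.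

Where does the step lead? The path shows a -22.0 kcal/mol reaction energy between the minima at the two ends of the path, in electronic energy at ωB97M-V/def2-TZVP//B3LYP-D3(BJ)/def2-SVP in the gas phase. The path also shows a -23.4 kcal/mol reaction energy between the minima at the two ends of the path, in electronic energy at B3LYP-D3(BJ)/def2-SVP in the gas phase. The calculation adds a -21.3 kcal/mol reaction energy between the reactant and the product, each at its lowest located minimum, in electronic energy at ωB97M-V/def2-TZVP//B3LYP-D3(BJ)/def2-SVP in the gas phase. The blind forecast of -22.0 kcal/mol for the reaction energy in electronic energy between the reactant and the product, each at its lowest located minimum at ωB97M-V/def2-TZVP//B3LYP-D3(BJ)/def2-SVP in the gas phase was 0.7 kcal/mol too low, which counts as a hit.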